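How far along are the two new bonds at the top of the barrier in this step, and does either of them stand ahead of the other? Start from the drawing: `[CH:8]#[N+:3][CH2-:6].CSC1=CC(=O)[CH:2]=[CH:1]C1=O>>CSC1=CC(=O)[C@@H:2]2[CH2:6][N:3]=[CH:8][C@@H:1]2C1=O`. The step drawn here, read from left to right, is a 1,3-dipolar cycloaddition of a nitrile ylide to an alkene. Partner A is `[CH:8]#[N+:3][CH2-:6]`, which bears N3, C6 and C8, and partner B is `CSC1=CC(=O)[CH:2]=[CH:1]C1=O`, which bears C1 and C2.

Read the labels with care. In partner A, C8 carries one hydrogen and a triple bond to N3, which bears the formal positive charge, and C6 is a methylene end with the formal negative charge. In partner B, C1 and C2 are the two hydrogen-bearing carbons of a double bond in a six-membered ring, and each sits next to a carbonyl carbon. The carbonyl carbon beside C1 is bonded to the carbon bearing the methylthio group. The one beside C2 is bonded to the remaining hydrogen-bearing carbon of the ring. So the two ends of that double bond differ, and the two ends of partner A differ too.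

Two bonds form, C8-C1 and C6-C2, and C1-C2 drops to a single bond while N3-C8 drops from a triple to a double bond. The product holds a five-membered ring fused to the six-membered one. Does the difference between the ends show at the transition state?

The optimised saddle point has 2.40 Å for C8-C1 and 2.50 Å for C6-C2 at the transition state. For scale, the calculation has a C8-C1 distance of 1.53 Å at the product end of the path and a C6-C2 distance of 1.55 Å.

Now the bond orders. By bond order is meant the Wiberg bond order in the IAO basis, by charge the IAO charge, at B3LYP-D3(BJ)/def2-SVP. The saddle point carries C8-C1 with a bond order of 0.22 at the transition state and C6-C2 with a bond order of 0.21. How far has each come? C8-C1 and C6-C2 are about equally far along at the transition state. The structure has a synchronicity of 0.99 at the transition state. The two forming bonds have made 20% of their change in bond order on average at the transition state, and the transition state is early. And the bonds that are changing without forming? Here you find C1-C2 with a bond order of 1.57 at the transition state and N3-C6 with a bond order of 1.47. N3-C6 is drawn as a single bond on both sides, so its change shows in the computed bond order and not in the drawing. Along the path the bonds change in one stage.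

Which partner gives electrons? Partner A has given up 0.24 e of charge at the transition state, and partner B has taken up 0.24 e of charge at the transition state.

What does it cost to bend each partner into shape? Unless something else is named, an energy here is a free energy (low modes after Grimme, 1 atm) at ωB97M-V/def2-TZVP on geometries from B3LYP-D3(BJ)/def2-SVP in the gas phase and a barrier is counted from the separated molecules. The electronic distortion energy of partner B at B3LYP-D3(BJ)/def2-SVP in the gas phase, 3.1 kcal/mol, is smaller than that of partner A, 9.8 kcal/mol. Beside these costs comes an electronic interaction energy of -18.3 kcal/mol between the two distorted partners at the transition state at B3LYP-D3(BJ)/def2-SVP in the gas phase.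

How high is the barrier, then? The calculation gives a barrier of 10.9 kcal/mol in free energy (low modes after Grimme, 1 atm) above the separated molecules at ωB97M-V/def2-TZVP//B3LYP-D3(BJ)/def2-SVP in the gas phase.

And where does the step end? It ends with a reaction energy of -53.8 kcal/mol in free energy (low modes after Grimme, 1 atm) between the separate, relaxed molecules of the two sides at ωB97M-V/def2-TZVP//B3LYP-D3(BJ)/def2-SVP in the gas phase.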